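In the labelled reaction `CO[C:5]1=[CH:6][C@H:1](c2cccnc2)[C:3]1=O>>CO[C:5](/[CH:6]=[CH:1]\c1cccnc1)=[C:3]=O`, the reactant is a cyclobutenone whose four ring atoms are C3, C5, C6 and C1. C3 is the carbonyl carbon. C5, its neighbour on one side, carries a methoxy group and is joined to C6 by the ring's carbon-carbon double bond. C6 carries a hydrogen atom. C1, the neighbour of C3 on the other side, is the saturated ring carbon: it holds a hydrogen atom and a pyridyl group, attached through the carbon that stands meta to the ring nitrogen. C1 is also the one stereocentre of the reactant. No atom carries a formal charge on either side of the arrow, and both sides have one molecular formula, so the step is the isomerisation of a single molecule.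

Which ring bond gives way? The product `CO[C:5](=[C:3]=O)/[CH:6]=[CH:1]\c1cccnc1` is an open chain, so the four-membered ring has to lose one of its bonds. C3 and C5 stay bonded in the chain, as do C5 and C6, and C6 and C1. The atoms that have parted are C3 and C1. C3-C1 breaks, and no bond forms between atoms that were unconnected. C3-C5 rises to a double bond. C3 then holds two double bonds, one to C5 and one to oxygen: it is the central carbon of a ketene. C5-C6 drops to a single bond. C6-C1 rises to a double bond, and the stereocentre at C1 is gone. Four electrons are redrawn: the two of C3-C1 and the two of the pi bond of C5-C6. The substituents stay on their atoms: the methoxy group on C5, the hydrogen atom on C6, the hydrogen atom and the pyridyl group on C1. As drawn, C5 and the pyridyl group stand cis across the double bond C6-C1.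

No structure was relaxed in a solvent: each number there rests on single points at the gas-phase geometries and is set against the gas phase; energies are electronic, at B3LYP-D3(BJ)/def2-SVP, the barrier counted from the minimum at the reactant end of the path; 0.5 kcal/mol or less counts as about the same. The calculation gives the ring opening a barrier of 29.2 kcal/mol in the gas phase. For acetonitrile, the conductor-like model raises the barrier by 0.6 kcal/mol; SMD raises it by 0.8 kcal/mol. For toluene, the conductor-like model raises the barrier by 0.3 kcal/mol; SMD raises it by 0.7 kcal/mol: the first counts as about the same as in the gas phase. In the conductor-like model the barrier comes out about the same in acetonitrile and in toluene: 0.3 kcal/mol apart. By charge is meant the IAO charge. The labelled atoms are, as drawn, the carbonyl carbon C3, the methoxy-bearing carbon C5, the ring carbon C6 and the pyridyl-bearing carbon C1; C3-C1 breaks, C3-C5 rises to a double bond, C6-C1 rises to a double bond and C5-C6 drops to a single bond. The labelled atoms bear about as much charge, whatever its sign, at the transition state as at the reactant end of the path: within 0.10 e. In every 100 of the 8,461 steps computed alike whose labelled atoms bear about as much charge, signs aside, at the transition state, within 0.10 e, acetonitrile in the conductor-like model lowers the barrier in 54, raises it in 13 and leaves it about the same in 33: this step belongs to the 13 with the higher barrier; in SMD acetonitrile raises this step's barrier.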